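`C[C:5](/[CH:2]=[N:3]/c1ccc(-c2ccccn2)cc1)=[N+:1]=[N-:7]`

As drawn, the atoms that react carry a methyl group on C5, a single hydrogen on C2 and an aryl group on N3: `C[C:5](/[CH:2]=[N:3]/c1ccc(-c2ccccn2)cc1)=[N+:1]=[N-:7]>>C[c:5]1[cH:2][n:3](-c2ccc(-c3ccccn3)cc2)[n:7][n:1]1`.

As drawn, from left to right, this step is a ring closure of an alpha-diazoimine to a 1,2,3-triazole.

The reactant, `C[C:5](/[CH:2]=[N:3]/c1ccc(-c2ccccn2)cc1)=[N+:1]=[N-:7]`, holds the five reacting atoms in one open chain, running N7, N1, C5, C2, N3. At one end of this chain stands the diazo unit on C5, with N1 in the middle bearing the formal positive charge and the terminal N7 bearing the formal negative charge. Besides the diazo unit and its methyl group, C5 has a single bond to C2. C2 is the imine carbon: it bears its hydrogen and is drawn with a double bond to N3, the imine nitrogen at the other end of the chain. The aryl group on N3 is a para-disubstituted benzene ring. One of its carbons is bonded to N3, and the carbon opposite bears a pyridine ring, attached through the carbon next to the pyridine nitrogen. Neither of these two rings has a bond on the list of changes. No atom enters or leaves, so reactant and product are isomers.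

One bond forms: N3-N7 joins the two ends of the chain and closes a five-membered ring. No bond breaks. C2-C5 gains double-bond character. N3-C2, drawn double in the reactant, and N1-N7 are now bonds of that ring. The product, `C[c:5]1[cH:2][n:3](-c2ccc(-c3ccccn3)cc2)[n:7][n:1]1`, carries no formal charges, and its new ring holds three adjacent nitrogens, with the aryl group on N3.

The geometries come from B3LYP-D3(BJ)/def2-SVP; the barriers, electronic energies in the gas phase, count from the minimum at the reactant end of the path. This step's barrier is 6.6 kcal/mol at B3LYP-D3(BJ)/def2-SVP and 8.9 kcal/mol at ωB97M-V/def2-TZVP: it moves by +2.3 kcal/mol. For that change the class's median is +2.3 kcal/mol over 31 steps computed alike; eight of ten lie between +2.1 kcal/mol and +2.3 kcal/mol; this step lies at the upper edge of that span. In eight of ten or more of these steps the class's median, added to the barrier at B3LYP-D3(BJ)/def2-SVP, gave the barrier at ωB97M-V/def2-TZVP to within 0.2 kcal/mol: on a next step of the class computed alike allow for that much. For this step too the sum came within the allowance: 8.9 kcal/mol, 0.0 kcal/mol from its barrier at ωB97M-V/def2-TZVP; with nothing added the two barriers lie 2.3 kcal/mol apart; this step is one of the 31 steps counted.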